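The five-membered ring of `Br[c:6]1[cH:7][cH:2][cH:9]o1` holds one oxygen, and this oxygen is bonded to both C6 and C9. C6 bears a bromine, C9 a hydrogen. Between them run C7 and C2, each with a hydrogen. In `[CH2:1]=[C:8](Br)C(=O)OC` the double bond joins C8 and C1. C8 carries a bromine and the methyl ester group, while C1 is a plain methylene end.

Which bonds have to change to reach `COC(=O)[C@:8]1(Br)[CH2:1][C@@H:9]2[CH:2]=[CH:7][C@@:6]1(Br)O2`? C6-C8 forms and C9-C1 forms. C6-C7 drops to a single bond, C2-C9 drops to a single bond, and C8-C1 drops to a single bond. C7-C2 rises to a double bond. Both bromine-bearing carbons thus end up as neighbours in the product, and the oxygen bridges C6 and C9.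

What shape does the saddle point have? There the reacting atoms form a ring of six atoms, with the endo arrangement and the C6-C7-C2-C9 unit s-cis. The saddle point and the minima on both sides were optimised at B3LYP-D3(BJ)/def2-SVP in the gas phase, and every other level enters as a single point on those structures.

How high is the barrier, and how does its value depend on the level that is asked? One convention comes before any energy: unless something else is named, an energy here is an electronic energy at B3LYP-D3(BJ)/def2-SVP in the gas phase, and a barrier is counted from the separated molecules.

For the climb to the saddle point, the barrier in electronic energy above the separated molecules in the gas phase, always with the saddle point and the minima on both sides as optimised at B3LYP-D3(BJ)/def2-SVP, comes to 11.9 kcal/mol at B3LYP-D3(BJ)/def2-SVP, 22.8 kcal/mol at B3LYP/6-31G(d) and 17.9 kcal/mol at M06-2X/def2-TZVP.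

What does each level say of the reaction as a whole? At the geometry's own level the calculation finds a reaction energy of -11.0 kcal/mol in electronic energy between the separate, relaxed molecules of the two sides at B3LYP-D3(BJ)/def2-SVP in the gas phase. The next level in the same order yields a reaction energy of -1.2 kcal/mol in electronic energy between the separate, relaxed molecules of the two sides at B3LYP/6-31G(d)//B3LYP-D3(BJ)/def2-SVP in the gas phase. The third one has a reaction energy of -10.9 kcal/mol in electronic energy between the separate, relaxed molecules of the two sides at M06-2X/def2-TZVP//B3LYP-D3(BJ)/def2-SVP in the gas phase.

By how much does each of the other two barriers stand apart from that of the geometry's own level? For the one, set against B3LYP-D3(BJ)/def2-SVP, B3LYP/6-31G(d)//B3LYP-D3(BJ)/def2-SVP raises the barrier, counted from the separated molecules, by 10.9 kcal/mol, both in electronic energy in the gas phase.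

For the other, set against B3LYP-D3(BJ)/def2-SVP, M06-2X/def2-TZVP//B3LYP-D3(BJ)/def2-SVP raises the barrier, counted from the separated molecules, by 6.0 kcal/mol, both in electronic energy in the gas phase.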